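Notes to self, one step only, structures up front: `C[C:9]([CH3:8])=[C:2](C)[C:7](C1CCC1)=[O:3]>>C[C:9](=[CH2:8])/[C:2](C)=[C:7](/C1CCC1)[OH:3]`. The forecaster thought of a cyclic array that runs from H8 through C8, C9, C2 and C7 to O3. As drawn, from left to right, this step is a [1,5] sigmatropic shift of hydrogen from a methyl group, cis to the carbonyl group, to the oxygen of an enone or enal, giving a dienol.

Reading the drawing before anything else. C8 is a methyl carbon on C9, and H8 is one of its hydrogens. C9 also bears a second methyl group and is double-bonded to C2. C2 bears its own methyl group and is joined to C7. C7 is the carbonyl carbon: it carries O3 and a cyclobutane ring of four carbons, and no bond of that ring changes. On the right of the arrow, the former H8 sits on O3 as a hydroxyl group and C8 is a methylene end. So H8-O3 forms and H8-C8 breaks. C8-C9 rises to a double bond, and so does C2-C7. C9-C2 drops to a single bond, and C7-O3 does the same.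

Now the reasoning made from those structures alone. The forecaster reasoned that the dienol would lie above the ketone, so the step should be uphill. The forecaster argued that the hydrogen would have to be bonded in part to two centres while the pi system rearranged. That motion should carry an intrinsic cost of its own, and the uphill energy should come on top of it. The forecaster guessed a figure for the barrier from those two costs. An uphill step, it reasoned, should have a transition state that looks like the dienol more than the ketone. The forecaster concluded that the transition state would be late. On that picture, H8-C8 should be well stretched at the saddle point. H8-O3 should be clearly engaged and still longer than a normal hydroxyl bond. The forecaster guessed one length for each of these two bonds.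

Over to the calculation. Here the level is ωB97M-V/def2-TZVP//B3LYP-D3(BJ)/def2-SVP in the gas phase, energies are told in electronic energy with zero-point energy and a barrier is measured from the reactant at its lowest located minimum, save where something else is named.

How high is the climb? The calculation gives a barrier of 26.2 kcal/mol in electronic energy with zero-point energy above the reactant at its lowest located minimum at ωB97M-V/def2-TZVP//B3LYP-D3(BJ)/def2-SVP in the gas phase. The blind forecast of 39.0 kcal/mol for the barrier in electronic energy with zero-point energy above the reactant at its lowest located minimum at ωB97M-V/def2-TZVP//B3LYP-D3(BJ)/def2-SVP in the gas phase proved 12.8 kcal/mol too high.

And the far end of the step? Between the two structures of the arrow stands a reaction energy of 9.8 kcal/mol in electronic energy with zero-point energy between the reactant and the product, each at its lowest located minimum at ωB97M-V/def2-TZVP//B3LYP-D3(BJ)/def2-SVP in the gas phase.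

What sort of saddle point is it? The optimised structure has a single imaginary frequency of 1736i cm-1, and the path runs in one stage. Inside that mode, H8-C8 makes up 46% of the stretching of the two forming and breaking bonds in the imaginary mode. Likewise, H8-O3 makes up 54% of the stretching of the two forming and breaking bonds in the imaginary mode.

Bond lengths next, carbon side of the moving hydrogen to begin with. The path opens with H8-C8 at 1.10 Å at the reactant end of the path. The saddle point has H8-C8 at 1.39 Å at the transition state. The forecast of 1.38 Å for H8-C8 proved 0.01 Å too short, which counts as a hit.

Then the oxygen side. Here the saddle point has H8-O3 at 1.23 Å. The forecast of 1.27 Å for H8-O3 proved 0.04 Å too long, which counts as a hit. For comparison with a finished hydroxyl group, the path closes with H8-O3 at 0.97 Å at the product end of the path.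

Now the electrons. The bond orders are of Wiberg's kind, in the IAO basis and the charges are IAO charges, at B3LYP-D3(BJ)/def2-SVP. Around the moving hydrogen the saddle point shows an H8-C8 bond order of 0.43 at the transition state and an H8-O3 bond order of 0.43. The carbon frame carries a C8-C9 bond order of 1.36 and a C9-C2 bond order of 1.36. Toward the oxygen come a C2-C7 bond order of 1.35 and a C7-O3 bond order of 1.39.

Charges, each atom with its two values side by side. The moving hydrogen has 0.16 e on H8 at the reactant end of the path and 0.27 e on H8 at the transition state. The atom it leaves has -0.39 e on C8 at the reactant end of the path and -0.47 e on C8 at the transition state. The atom it goes to has -0.43 e on O3 at the reactant end of the path and -0.44 e on O3 at the transition state.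

Last question: how far along is the saddle point? H8-C8 has covered 57% of the way to its product bond order. In the same way, H8-O3 has covered 52% of the way to its product bond order. On average the two forming and breaking bonds stand at 55% of their change in bond order. H8-C8 and H8-O3 are about equally far along at the transition state. The blind forecast that the transition state would be late does not hold: the transition state is central.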